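`F[C:9]([CH:8]=[CH2:5])=[CH2:3].C/[CH:4]=[CH:1]/C#N`

One position changes in this series: the group on C9. I try fluoro, cyano, trifluoromethyl, methoxy and chloro there. I draw the fluoro member to have something to look at: the diene `C=CC(=C)F` meets `C/C=C/C#N`. The whole step, with labels on the reacting atoms, is `F[C:9]([CH:8]=[CH2:5])=[CH2:3].C/[CH:4]=[CH:1]/C#N>>C[C@H:4]1[CH2:3][C:9](F)=[CH:8][CH2:5][C@@H:1]1C#N`.

What do all five share? Two bonds form, C5-C1 and C3-C4. C5-C8 drops to a single bond. C9-C3 drops to a single bond. C1-C4 drops to a single bond. C8-C9 rises to a double bond. The drawn product holds a ring of six atoms: C1, C4, C3, C9, C8 and C5. On the other molecule, C1 bears a cyano group and C4 bears a methyl group. That much is common ground.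

Now, where does the varied group sit? C9 is an inner carbon of the diene. It is the direct neighbour of C3, and C3 is one of the carbons that takes a new bond. Between C9 and C5 stands C8. So the group sits right beside one reacting end of the diene and one atom away from the other. I sort the five by the atom bonded to C9. Fluoro and chloro put a halogen there. Methoxy puts an oxygen there. Cyano and trifluoromethyl put a carbon there.

Two things are open. How high is each barrier? Which other quantity changes along with it from member to member?

I fix the convention now: energies are given in electronic energy at ωB97M-V/def2-TZVP//B3LYP-D3(BJ)/def2-SVP in the gas phase, unless something else is named, and a barrier is counted from the separated molecules. I start with fluoro beside cyano: the barrier in electronic energy above the separated molecules at ωB97M-V/def2-TZVP//B3LYP-D3(BJ)/def2-SVP in the gas phase for the fluoro member, 21.0 kcal/mol, is higher than that for the cyano member, 19.9 kcal/mol. Then methoxy beside trifluoromethyl: the barrier in electronic energy above the separated molecules at ωB97M-V/def2-TZVP//B3LYP-D3(BJ)/def2-SVP in the gas phase for the methoxy member, 21.4 kcal/mol, is higher than that for the trifluoromethyl member, 19.0 kcal/mol. Chloro remains, with a 20.2 kcal/mol barrier in electronic energy above the separated molecules at ωB97M-V/def2-TZVP//B3LYP-D3(BJ)/def2-SVP in the gas phase for the chloro member. Across all five I note a range of 2.4 kcal/mol between the lowest and the highest value of the barrier in electronic energy above the separated molecules at ωB97M-V/def2-TZVP//B3LYP-D3(BJ)/def2-SVP in the gas phase in the series.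

I take one candidate at a time. The reaction energy comes up for inspection here. Does it change along with the barrier? In rising order of the reaction energy in electronic energy between the separate, relaxed molecules of the two sides at ωB97M-V/def2-TZVP//B3LYP-D3(BJ)/def2-SVP in the gas phase: the trifluoromethyl member, -48.7 kcal/mol; the chloro member, -46.8 kcal/mol, and the cyano member, -46.8 kcal/mol, and the methoxy member, -46.4 kcal/mol, and the fluoro member, -45.9 kcal/mol, about the same.

Next I look inside the transition state. One convention comes with that: charges are IAO charges and bond orders are Wiberg bond orders in the IAO basis, at B3LYP-D3(BJ)/def2-SVP. Where on the path does the saddle point stand? The transition state is early in all five members.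

Which of the two new bonds has come further? I start with methoxy: at the transition state of the methoxy member, C3-C4 is further along than C5-C1. In that member C3-C4 has covered 48% of the way to its product bond order at the transition state of the methoxy member, and C5-C1 has covered 29% of the way to its product bond order. I turn to cyano: C3-C4 is further along than C5-C1 at the transition state of the cyano member. There C3-C4 has covered 45% of the way to its product bond order at the transition state of the cyano member, and C5-C1 has covered 28% of the way to its product bond order.

What about a length? I pick the forming bond C3-C4 and go through the members. The optimised structures show C3-C4 measuring 2.11 Å at the transition state of the fluoro member, C3-C4 measuring 2.09 Å at the transition state of the cyano member and C3-C4 measuring 2.12 Å at the transition state of the trifluoromethyl member. The remaining two have C3-C4 measuring 2.07 Å at the transition state of the methoxy member and C3-C4 measuring 2.12 Å at the transition state of the chloro member.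

Charge comes next. C3 and C1 each take a new bond, and I go through them one at a time. I begin with C3. The saddle points carry -0.30 e on C3 at the transition state of the fluoro member, -0.23 e on C3 at the transition state of the cyano member and -0.25 e on C3 at the transition state of the trifluoromethyl member. Beside these stand -0.32 e on C3 at the transition state of the methoxy member and -0.27 e on C3 at the transition state of the chloro member. Does the charge on C3 go along with the barrier?

Among the five members, in every pair that differs in both, the lower barrier in electronic energy above the separated molecules at ωB97M-V/def2-TZVP//B3LYP-D3(BJ)/def2-SVP in the gas phase goes with the less negative charge on C3 at the transition state; in one further pair the barrier differs though that charge does not.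

Now C1. Here I find -0.22 e on C1 at the transition state of the fluoro member, -0.19 e on C1 at the transition state of the cyano member and -0.19 e on C1 at the transition state of the trifluoromethyl member. The other two carry -0.24 e on C1 at the transition state of the methoxy member and -0.21 e on C1 at the transition state of the chloro member. Does the charge on C1 go along with the barrier?

Among the five members, in every pair that differs in both, the lower barrier in electronic energy above the separated molecules at ωB97M-V/def2-TZVP//B3LYP-D3(BJ)/def2-SVP in the gas phase goes with the less negative charge on C1 at the transition state; in one further pair the barrier differs though that charge does not.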